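`COC[CH2:4][C:2](C)(C)[O:7][C:3](SC)=[S:9]`

Two methyl groups and O7 sit on C2 in the left-hand structure of `COC[CH2:4][C:2](C)(C)[O:7][C:3](SC)=[S:9]>>COC[CH:4]=[C:2](C)C.CS[C:3](=[O:7])[SH:9]`. As drawn, from left to right, this step is a Chugaev elimination. C2 has its fourth neighbour in C4 and carries no hydrogen. C4 is a methylene carbon: it holds H4 and one further hydrogen, and its remaining neighbour is a second methylene carbon that bears a methoxy group. O7 links C2 to C3, a thiocarbonyl carbon double-bonded to S9 and bearing a methylsulfanyl group. The right side holds two separate molecules. One is an alkene: C2 bears the two methyl groups, and C4 bears one hydrogen and the methylene carbon with its methoxy group. The other is a carbonyl compound in which C3 bears O7, the methylsulfanyl group and S9, and S9 carries the former H4. New on the product side is H4-S9; gone are H4-C4 and C2-O7. C4-C2 rises to a double bond, O7-C3 rises to a double bond, and C3-S9 drops to a single bond. H4, C4, C2, O7, C3 and S9 are the reacting atoms that form a ring of six atoms at the transition state. The geometries come from B3LYP-D3(BJ)/def2-SVP and stay the same at both levels; each reaction energy is taken between the separate, relaxed molecules of the two sides; the energies are electronic, in the gas phase. From M06-2X/def2-TZVP to ωB97M-V/def2-TZVP this step's reaction energy goes from 12.1 kcal/mol to 11.1 kcal/mol; that is a shift of -1.0 kcal/mol. Among the 224 steps counted for this class, the same change of level shifts the reaction energy by -0.8 kcal/mol in the median, by -1.3 kcal/mol to -0.3 kcal/mol in eight of ten; not among those counted, this step lies inside that span. On a further step of the class, its reaction energy at M06-2X/def2-TZVP less 0.8 kcal/mol stands for the one at ωB97M-V/def2-TZVP, allowing 0.5 kcal/mol (how far that span reaches from its median); it is the shift's spread that the margin measures: how near either level comes to the true value is another matter; the margin, 0.5 kcal/mol, is more than half of the median's 0.8 kcal/mol: the rule tells which way the reaction energy shifts rather than by how much. Worked on this step, 12.1 kcal/mol less 0.8 kcal/mol makes 11.3 kcal/mol; at ωB97M-V/def2-TZVP the calculation gives 11.1 kcal/mol, a gap of 0.2 kcal/mol, inside the margin; without the median shift the two values lie 1.0 kcal/mol apart.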